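The forecaster thought of driving force at its first look at the structures. The step as drawn is `CS[C:4]([O:2][CH2:9][C:5](C(F)(F)F)=[CH2:6])=[S:3]>>CS[C:4](=[O:2])[S:3][CH2:6][C:5](C(F)(F)F)=[CH2:9]`. The step drawn here, read from left to right, is a concerted [3,3] rearrangement of an O-allylic thiono compound to the S-allylic thiolo compound.

Take the drawing atom by atom. C4 carries the methylthio group, O2 and S3. O2 is joined to the methylene carbon C9, and C9 is joined to C5. C5 carries the trifluoromethyl group and a double bond to the methylene end C6. On the right of the arrow, S3 is joined to C6 and C4 has a double bond to O2. So S3-C6 forms and O2-C9 breaks. C4-O2 rises to a double bond, and S3-C4 drops to a single bond. C9-C5 rises to a double bond, and C5-C6 drops to a single bond.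

The forecaster reasoned that a carbon-oxygen double bond would take the place of a carbon-sulfur double bond. It reasoned that a sulfur-carbon single bond would likewise replace an oxygen-carbon single bond to an allylic carbon, and mistook the oxygen-carbon bond for the weaker of the two, though it is normally the stronger. On the forecaster's reasoning, the step should be strongly exothermic. The forecaster concluded that such a step should have an early transition state. The forecaster pictured O2-C9 as stretched and S3-C6 as still long at that point.

The substituents came next in this reasoning. The forecaster thought the trifluoromethyl group on C5 would make C6 a poorer partner for the soft sulfur, which is probably mistaken, as that group should make C6 more electrophilic. It reasoned, mistakenly, that the same group would also help the carbon-oxygen bond to break, by stabilising negative charge at C5; breaking that bond shifts negative charge towards the oxygen, not onto the middle carbon of the allyl unit. On balance it expected that group to raise the barrier a little. It expected the methylthio group on C4 to keep the step relatively easy. From all this the forecaster inferred one figure for the barrier, one length for O2-C9 and one length for S3-C6.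

Now to the calculated path. The path has a single stage. The reacting atoms S3, C4, O2, C9, C5 and C6 form a ring of six atoms at the saddle point, laid out roughly as in the chair form of cyclohexane and not as in its boat form. The structure there has a single imaginary frequency of 451i cm-1.

Next comes the energy. The level is ωB97M-V/def2-TZVP//B3LYP-D3(BJ)/def2-SVP in the gas phase and the energies are given in electronic energy, unless something else is named; a barrier is counted from the reactant at its lowest located minimum. Across the whole step the calculation has a reaction energy of -16.0 kcal/mol in electronic energy between the separate, relaxed molecules of the two sides at ωB97M-V/def2-TZVP//B3LYP-D3(BJ)/def2-SVP in the gas phase. The climb to the saddle point comes out as a 29.7 kcal/mol barrier in electronic energy above the reactant at its lowest located minimum at ωB97M-V/def2-TZVP//B3LYP-D3(BJ)/def2-SVP in the gas phase. The blind forecast of 27.0 kcal/mol for the barrier in electronic energy above the reactant at its lowest located minimum at ωB97M-V/def2-TZVP//B3LYP-D3(BJ)/def2-SVP in the gas phase came out 2.7 kcal/mol too low.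

Bond lengths are the next thing a chemist looks at, and the carbon-oxygen bond comes up here. The optimised structures show an O2-C9 distance of 1.43 Å at the reactant end of the path and an O2-C9 distance of 1.88 Å at the transition state. The forecast of 2.05 Å for O2-C9 came out 0.17 Å too long. The bond on sulfur shows an S3-C6 distance of 1.84 Å at the product end of the path and an S3-C6 distance of 2.51 Å at the transition state. The forecast of 2.55 Å for S3-C6 came out 0.04 Å too long, which counts as a hit.

The next question is how much bonding each link of the ring carries. The bond orders are of Wiberg's kind, in the IAO basis and the charges are IAO charges, at B3LYP-D3(BJ)/def2-SVP. The two bonds drawn as forming and breaking have S3-C6 with a bond order of 0.35 at the transition state and O2-C9 with a bond order of 0.44. Around C4 stand C4-O2 with a bond order of 1.41 and S3-C4 with a bond order of 1.35. Around C5 stand C9-C5 with a bond order of 1.33 and C5-C6 with a bond order of 1.50.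

Then the two heteroatoms at the ends of the ring. The oxygen carries O2 with a charge of -0.29 e at the reactant end of the path and O2 with a charge of -0.38 e at the transition state. The sulfur carries S3 with a charge of -0.14 e at the reactant end of the path and S3 with a charge of -0.12 e at the transition state.

The motion that carries the molecule over the saddle point comes next. Of the stretching of the two forming and breaking bonds in the imaginary mode, O2-C9 makes up 79%. Of the stretching of the two forming and breaking bonds in the imaginary mode, S3-C6 makes up 21%.

That leaves the question of where on the path the saddle point lies. S3-C6 has covered 36% of the way to its product bond order at the transition state. O2-C9 has covered 53% of the way to its product bond order. The two forming and breaking bonds have made 44% of their change in bond order on average. The blind forecast that the transition state would be early does not hold: the saddle point is central.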